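Bonds to account for, read off `CCOC(=O)[C:1]1=[CH:8][CH:6]=[CH:5][C@@:3]1(C)[C:9](=O)OC>>CCOC(=O)[C@:1]1([C:9](=O)OC)[CH:8]=[CH:6][CH:5]=[C:3]1C`: C9-C1 has to form and C9-C3 has to break. As drawn, from left to right, this step is a [1,5]-sigmatropic shift of an acyl group around a cyclopentadiene ring.

Start with the reactant. Its ring has five carbons, in the order C1, C8, C6, C5, C3, and then back to C1, so C1 and C3 are direct ring neighbours. Two ring double bonds are drawn, C1-C8 and C6-C5, with the single bond C8-C6 between them. C3 is the one ring atom with no double bond. It is a quaternary stereocentre: besides its two ring bonds it bears a methyl group and a methyl ester group, and C9 is the carbonyl carbon of that ester. C1 bears an ethyl ester group. C8, C6 and C5 each bear one hydrogen.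

Now the changes. C9 carries its carbonyl oxygen and its methoxy group with it, and the substituent bond at C9 changes its ring partner: C9-C3 breaks and C9-C1 forms, between ring neighbours. The ring double bonds change places in the same step. C1-C8 drops to a single bond, and so does C6-C5, while C8-C6 rises to a double bond and C3-C5 rises to a double bond. No bond to hydrogen changes, the methyl group stays on C3, the ethyl ester stays on C1, and the ring keeps its five carbons.

The product has a new quaternary stereocentre at C1, which now bears both ester groups, the ethyl one and the methyl one. C3 is now an alkene carbon whose one substituent is the methyl group.

In this class one molecule passes through the saddle point; level, geometries and harmonic frequencies: B3LYP-D3(BJ)/def2-SVP; an ideal gas, 298.15 K, 1 atm; barriers count from the reactant at its lowest located minimum. Added here are the changes in zero-point energy and thermal enthalpy and the entropy term, which is minus the temperature times the change in entropy. A correction of -1.2 kcal/mol leads from 33.6 kcal/mol in electronic energy to 32.4 kcal/mol in free energy. Four in five of 145 counted reactions of the class show a correction from -1.4 kcal/mol to +0.1 kcal/mol, median -0.6 kcal/mol; here it lies inside that range. What to try on a further reaction of the class: take off 0.6 kcal/mol, allow a margin of 0.8 kcal/mol; at least four cases in five stayed inside that. For this reaction the median correction gives 33.0 kcal/mol, the computed barrier 32.4 kcal/mol: a gap of 0.6 kcal/mol, inside the margin.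

How often such an estimate holds was counted on some computed cases of the class; for further cases it may hold less often.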